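The one group on the reacting atoms of `CCO[C:5]([CH2:4][CH2:9][CH:3]=[CH2:6])=[CH2:1]>>CCO[C:5](=[CH2:4])[CH2:1][CH2:6][CH:3]=[CH2:9]` is an ethoxy group, whose oxygen is bonded to C5. The step drawn here, read from left to right, is a Cope rearrangement.

In the reactant, C5 carries three things: the ethoxy oxygen, a double bond to the methylene end C1, and a single bond to C4. C4 and C9 are methylene carbons joined by a single bond. C9 is bonded to C3, a carbon with one hydrogen, and C3 is double-bonded to the methylene end C6. The reacting atoms are therefore six carbons in an open chain, running C1, C5, C4, C9, C3, C6, with a double bond at each end. The ethoxy group hangs from C5 and its two carbons stand outside the reacting atoms.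

One bond forms: C6-C1 joins the two methylene ends of the chain. One bond breaks: C9-C4, the single bond in the middle of the chain. C3-C9 rises to a double bond, and so does C4-C5. C6-C3 drops to a single bond, and so does C5-C1. At the saddle point the reacting atoms form a ring of six atoms, in the shape of a boat.

What is new in the product is the C6-C1 bond and the two double bonds, so that C4 and C9 are now the methylene ends. C5 keeps the ethoxy oxygen. Without labels, the product `C=CCCC(=C)OCC` is the same molecule as the reactant `C=CCCC(=C)OCC`.

Electronic energies in the gas phase, barriers from the reactant at its lowest located minimum; both levels on geometries from B3LYP-D3(BJ)/def2-SVP. The barrier of this step: 44.5 kcal/mol at B3LYP/def2-SVP; 40.9 kcal/mol at B3LYP-D3(BJ)/def2-SVP; the move, -3.6 kcal/mol. Its class, 506 steps computed alike, has a median of -2.6 kcal/mol for that change, with eight of ten from -5.0 kcal/mol to -1.6 kcal/mol: this step lies inside that span. What to allow for on a next step of this class computed alike: 2.4 kcal/mol around the barrier at B3LYP/def2-SVP with the class's median added, as in eight of ten or more of these steps. For this step too the sum came within the allowance: 41.9 kcal/mol, 1.0 kcal/mol from its barrier at B3LYP-D3(BJ)/def2-SVP.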